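`[H]/N=N/[C:2](=O)[CH2:5][CH2:8]N`

Which of the bonds C2-H8, C8-H8 and C5-C2 are made and which are broken in `[H]/N=N/[C:2](=O)[CH2:5][CH2:8]N>>N[CH:8]=[CH2:5].[H]/N=N/[CH:2]=O`, and what barrier does this step have?

A carbon-hydrogen bond forms, a carbon-carbon bond breaks, a carbon-hydrogen bond breaks and a carbon-carbon single bond becomes a double bond: this step and the other members of its class, steps that start from one molecule, taken from two public data sets and computed anew, share this pattern of bonds. In the steps of one class the same bonds change and the same ones share an atom; the members have at most 10 non-hydrogen atoms.

C2-H8 is the one new single bond, made between the carbonyl carbon and a hydrogen that sits on C8 in the reactant. C8-H8 breaks, and C5-C2 breaks as well, which cuts the chain between the carbonyl carbon and its methylene neighbour. C5-C8 rises to a double bond. The reactant is one open chain of three carbons. C2 has a double bond to oxygen, a single bond to C5 and a single bond to a nitrogen; that nitrogen has a double bond to a second nitrogen, which bears a hydrogen. C5 is a methylene carbon that links C2 to C8. C8 bears the amino group, H8 and one further hydrogen. At the saddle point C2, C5, C8 and H8 make up a ring of four atoms. Two molecules come out: an ethene with a new double bond, its C8 bearing the amino group and its C5 a methylene end, and a formyl compound whose C2 now bears the former H8 where C5 stood.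

Electronic energies in the gas phase, barriers from the minimum at the reactant end of the path; both levels on geometries from B3LYP-D3(BJ)/def2-SVP. The barrier of this step: 59.2 kcal/mol at B3LYP-D3(BJ)/def2-SVP; 63.8 kcal/mol at ωB97M-V/def2-TZVP; the move, +4.6 kcal/mol. Eight of ten of the 309 steps of its class computed alike show a move between +0.1 kcal/mol and +5.4 kcal/mol, with a median of +2.7 kcal/mol: this step lies inside that span. For a next step computed alike expect the barrier at ωB97M-V/def2-TZVP within 2.7 kcal/mol of its barrier at B3LYP-D3(BJ)/def2-SVP plus the class's median: eight of ten or more of the counted steps lay inside. 4.6 kcal/mol is this step's miss with nothing added, 1.9 kcal/mol its miss with the median added (59.2 kcal/mol gives 61.9 kcal/mol, against 63.8 kcal/mol at ωB97M-V/def2-TZVP); the second is within the allowance. This step belongs to the 309 steps counted.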